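On seeing the two double bonds side by side, the forecaster thought that a fully even joining of them would be electronically unfavourable. It reasoned that the saddle point should be uneven and should carry separated charge.

The structures themselves say this much. The reactants are `C/[CH:7]=[CH:4]\O` and `C[C:8](C)=[NH:9]`, and the product is the four-membered ring `C[C:8]1(C)[NH:9][CH:4](O)[CH:7]1C`. C4 bears the hydroxyl group and C7 a methyl group. C8 bears two methyl groups and is doubly bonded to N9. Between reactants and product the bond C8-C7 forms and the bond N9-C4 forms. C4-C7 drops to a single bond, and C8-N9 drops to a single bond. The four labelled atoms make up the ring of the transition state.

The forecaster reasoned that the hydroxyl group on C4 would push electron density onto C7. It thought that C7 would act as the nucleophilic end and that C8 would be the electrophilic site of the imine. The C8-C7 contact was therefore expected to be fairly short at the saddle point. The forecaster argued that positive charge would build at C4, and it pictured the oxygen as stabilising that charge. N9 was expected to close onto C4 from a clearly greater distance than the carbon-carbon contact. For the barrier, the forecaster reasoned that the methyl groups around the small ring and the ring itself would push the value up. It thought that the gas phase would offer nothing to stabilise a polar saddle point. One bond advanced and one long should, in the forecaster's view, give a saddle point that is central overall.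

Now the geometry. The calculation gives lengths of 2.07 Å for C8-C7 and 2.09 Å for N9-C4 at the transition state. For the electronic side of that geometry a convention is needed: by bond order is meant the Wiberg bond order in the IAO basis, by charge the IAO charge, at B3LYP-D3(BJ)/def2-SVP on the data set's geometries. The calculation gives a C8-C7 bond order of 0.41 at the transition state and an N9-C4 bond order of 0.33. The two former double bonds show a C4-C7 bond order of 1.17 and a C8-N9 bond order of 1.24. On the share of change in each forming bond: C8-C7 stands at 43% of its change in bond order, and N9-C4 stands at 33% of its change in bond order. On the distribution of charge around the ring, the calculation finds C7 with a charge of -0.31 e and C4 with a charge of 0.26 e. On the imine side it finds N9 with a charge of -0.66 e and C8 with a charge of 0.28 e.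

The energies need their own convention: the level is B3LYP-D3/TZVP in the gas phase and the energies are given in electronic energy, unless something else is named; a barrier is counted from the separate reactants, each as the data set optimised it on its own. The RGD1 data set gives the energies, at B3LYP-D3/TZVP; ours, on the set's geometries, are the bond orders and charges, at B3LYP-D3(BJ)/def2-SVP; the set assigned the saddle point to this reaction with a trained classifier, and it reports no path followed from it at a DFT level. The calculation gives a 57.5 kcal/mol barrier in electronic energy at B3LYP-D3/TZVP in the gas phase (above the separate reactants, each as the data set optimised it on its own). For the balance between the two sides it gives a reaction energy of -7.5 kcal/mol in electronic energy at B3LYP-D3/TZVP in the gas phase (between the molecules of the two sides, each as the data set optimised it on its own). For the ring opening it gives a reverse barrier in electronic energy at B3LYP-D3/TZVP in the gas phase (above the product as the data set optimised it on its own) that comes to 64.9 kcal/mol.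

The verdicts can be taken item by item. On the carbon-carbon contact: the blind forecast of 2.10 Å for C8-C7 at the transition state is 0.03 Å longer than the calculated value and counts as a hit. On the nitrogen-carbon contact: the forecast of 2.40 Å for N9-C4 is 0.31 Å longer than the calculated value. On the height of the saddle point: the blind forecast of 35.0 kcal/mol for the barrier in electronic energy at B3LYP-D3/TZVP in the gas phase (above the separate reactants, each as the data set optimised it on its own) lies 22.5 kcal/mol under the calculated value. On the character of the saddle point: the blind forecast that the transition state would be central does not hold: this is an early transition state.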